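`FC(F)(F)[C:1]#[N+:4][O-:9].CCN(C)[C:6]#[N:7]>>CCN(C)[c:6]1[o:9][n:4][c:1](C(F)(F)F)[n:7]1`

`C=C[C:1]#[N+:4][O-:9].CCN(C)[C:6]#[N:7]>>C=C[c:1]1[n:4][o:9][c:6](N(C)CC)[n:7]1`

The pair shown is made of two reactions of a single class: from left to right as drawn, a 1,3-dipolar cycloaddition of a nitrile oxide to a cyano group each time.

Same in the trifluoromethyl member and the vinyl member: one molecule on the left-hand side has a cyano group, C6 triply bonded to N7, and C6 carries an amine nitrogen with an ethyl and a methyl group. Its partner is a nitrile oxide, a chain C1, N4, O9 with a triple bond between C1 and N4, a formal plus on N4 and a formal minus on O9. Two molecules on the left, one on the right: a neutral five-membered ring running O9, N4, C1, N7, C6 and back to O9. New on the right-hand side, for both members: C1-N7 forms and O9-C6 forms. Gone: the triple bond between C1 and N4, the triple bond between C6 and N7, and both formal charges. Each of those two atom pairs stays bonded, now inside the ring. The one change between the members: the trifluoromethyl member has a trifluoromethyl group where the vinyl member has a vinyl group. On both sides of each reaction that group sits directly on C1, an atom whose bonds change; in the product C1 is the ring carbon between N4 and N7.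

Either member's reaction energy is a difference between the separate, relaxed molecules of the two sides: right-hand side less left-hand side; reaction energies are ranked with their signs, the more negative being the lower, and not ranked at 1.0 kcal/mol or less apart; the reaction energies compared come from the single level B3LYP-D3(BJ)/def2-SVP, for the gas phase; reactants and products keep the structures optimised at B3LYP-D3(BJ)/def2-SVP, where their harmonic frequencies are computed as well; free energy is meant at 298.15 K, with each molecule as an ideal gas at 1 atm; both reactions join two molecules into one; the entropy lost with the free motion of two molecules enters only the free energy, with a plus sign.

In electronic energy the reaction energy of the trifluoromethyl member is -69.2 kcal/mol and that of the vinyl member -64.9 kcal/mol; the two differ by 4.3 kcal/mol, with the trifluoromethyl member the lower.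

The trifluoromethyl member's reaction energy in free energy amounts to -50.8 kcal/mol, the vinyl member's to -46.6 kcal/mol; the trifluoromethyl member's reaction energy is the lower of the two, by 4.2 kcal/mol.

The difference, the vinyl member's reaction energy less the trifluoromethyl member's, is itself a reaction energy: that of a formal exchange, the vinyl member's reaction run forwards and the trifluoromethyl member's run backwards.

The trifluoromethyl member's reaction energy shifts by +18.4 kcal/mol between electronic energy and free energy; the vinyl member's shifts by +18.3 kcal/mol; the difference between the two changes by 0.1 kcal/mol, from +4.3 kcal/mol to +4.2 kcal/mol.

For this class the count runs over 60 pairs, which draw on 45 reactions: the median sizes are 17.7 kcal/mol for the shift of a reaction energy and 0.5 kcal/mol for the change of a difference; in eight pairs out of ten the change stays at 1.3 kcal/mol or less; of 39 pairs with a lower member in electronic energy, that member is still the lower in free energy in 31, the other one in none, and the call is too close in 8; this pair is part of that count.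

Given a further pair from this class, the difference in electronic energy serves as the estimate in free energy, to within 1.3 kcal/mol eight times out of ten; of the 39 ranked pairs the ranking survives in 31; single reaction energies are shifted at least twice as much, 17.7 kcal/mol against 0.5 kcal/mol in the median; the accuracy of the harmonic treatment is not what these counts test.

This pair: a change of 0.1 kcal/mol in the difference, within the 1.3 kcal/mol that covers eight pairs in ten; the trifluoromethyl member stays the lower member, in electronic energy and in free energy.

How often such an estimate holds was counted on some computed cases of the class; for further cases it may hold less often.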